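`FC(F)(F)[C:5]1=[C:6](c2ncco2)[CH2:1][C:7](=[O:3])[CH2:2]1>>[O+:3]#[C-:7].FC(F)(F)[C:5]([C:6](c1ncco1)=[CH2:1])=[CH2:2]`

`O=[N+]([O-])c1cccc([C:6]2=[C:5](C(F)(F)F)[CH2:2][C:7](=[O:3])[CH2:1]2)c1>>[O+:3]#[C-:7].O=[N+]([O-])c1cccc([C:6](=[CH2:1])[C:5](C(F)(F)F)=[CH2:2])c1`

As drawn, from left to right, either reaction is a cheletropic loss of carbon monoxide from a cyclic ketone to a diene.

One thing changes between the two drawings, the group on C6. The oxazol-2-yl member carries an oxazole ring there, joined through the ring carbon that sits between its oxygen and its nitrogen. The 3-nitrophenyl member carries a benzene ring there, with a nitro group meta to the point of attachment. Everything else is common to both. The starting material is a ketone built on a ring of five atoms. Going round that ring from the carbonyl carbon C7, you meet the methylene C1, then C6, then C5, then the methylene C2, which is bonded to C7. C5 and C6 share the ring's double bond, C5 bears a trifluoromethyl group, and O3 is the carbonyl oxygen on C7.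

In both reactions two bonds break, C1-C7 and C2-C7, and C7 leaves with O3 as carbon monoxide. C1-C6 rises to a double bond, C5-C2 rises to a double bond, C7-O3 rises to a triple bond, and C6-C5 drops to a single bond. The changed group sits on C6, an atom in neither breaking bond, and C6 is directly bonded to C1, one of the two carbons that part from C7. The products are carbon monoxide and an open-chain diene with methylene ends C1 and C2. Its two inner carbons are C6, still bearing the changed group, and C5, still bearing the trifluoromethyl group.

Either member's barrier starts from the reactant at its lowest located minimum; the barriers are given at B3LYP-D3(BJ)/def2-SVP, in the gas phase, all of them; a gap is called only where it is larger than 1.0 kcal/mol; both kinds of energy rest on the geometries computed at B3LYP-D3(BJ)/def2-SVP, and the harmonic frequencies are computed there too; the free energies are for 298.15 K, each molecule taken as an ideal gas at 1 atm.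

The oxazol-2-yl member's barrier stands at 56.0 kcal/mol and the 3-nitrophenyl member's at 54.9 kcal/mol in electronic energy: the 3-nitrophenyl member has the lower barrier, by 1.1 kcal/mol.

In free energy the barrier is 53.5 kcal/mol for the oxazol-2-yl member and 52.1 kcal/mol for the 3-nitrophenyl member; between the two lies a gap of 1.4 kcal/mol, the 3-nitrophenyl member being the lower.

Going from electronic energy to free energy, the barrier of the oxazol-2-yl member moves by -2.5 kcal/mol, that of the 3-nitrophenyl member by -2.8 kcal/mol; the gap, the 3-nitrophenyl member's barrier less the oxazol-2-yl member's, goes from -1.1 kcal/mol to -1.4 kcal/mol: a move of 0.3 kcal/mol.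

Across 320 counted pairs of 264 reactions in this class, the sizes of the moves have these medians: 3.0 kcal/mol for a barrier, 0.3 kcal/mol for a gap; for eight of ten gaps the move is 0.8 kcal/mol or less; the order that is called in electronic energy, in 131 pairs, stands in free energy in 111, is turned round in none and is too close to call in 20; this pair is among those counted.

If a further pair of this class is in question, the gap in electronic energy carries over to free energy as it is, within 0.8 kcal/mol in eight cases of ten; a barrier by itself moves by 3.0 kcal/mol in the median, at least twice as far as a gap (0.3 kcal/mol); how true the harmonic treatment is lies outside these numbers.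

This pair's own move of the gap, 0.3 kcal/mol, lies within the 0.8 kcal/mol that covers eight cases of ten; and the order stands: the lower barrier is the 3-nitrophenyl member's in electronic energy and in free energy.

How often such an estimate holds was counted on some computed cases of the class; for further cases it may hold less often.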